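Which bonds have to be made and broken between the labelled atoms of `C[C:8](C)=[S+:4][O-:7].CC[C:2]#[C:3]C(=O)OC>>CC[C:2]1=[C:3](C(=O)OC)[O:7][S:4][C:8]1(C)C`, and what barrier does this step carry? The step drawn here, read from left to right, is a 1,3-dipolar cycloaddition of a sulfine (a thiocarbonyl oxide) to an alkyne. The bonds to be made are C8-C2 and O7-C3, and as drawn no bond breaks. C8-S4 drops to a single bond, and C2-C3, a triple bond in the alkyne `CC[C:2]#[C:3]C(=O)OC`, is a double bond in the product `CC[C:2]1=[C:3](C(=O)OC)[O:7][S:4][C:8]1(C)C`. In the sulfine `C[C:8](C)=[S+:4][O-:7]`, C8 carries two methyl groups and a double bond to S4; S4 bears the formal positive charge, and O7, bonded to S4, bears the formal negative one. In the alkyne, C2 bears an ethyl group and C3 a methyl ester group. The new bonds join C8 to the ethyl-bearing C2 and O7 to the ester-bearing C3. The product carries no formal charges. Its ring of five atoms runs C8, C2, C3, O7, S4 and back to C8. The structures are the gas-phase ones throughout, and a solvent model is laid on them in single-point calculations; the zero of every barrier is the separated molecules; every barrier here is an electronic energy at B3LYP-D3(BJ)/def2-SVP. The barrier of this step is 13.7 kcal/mol in the gas phase, 14.8 kcal/mol in a conductor-like polarizable continuum model of toluene, a shift of +1.1 kcal/mol with the change of medium. In the class as counted, 695 steps, this change of medium moves the barrier by +1.7 kcal/mol in the median; +0.9 kcal/mol to +2.3 kcal/mol covers eight of ten steps; this step, itself counted, lies within that span. Should a further step of the class come up, the barrier in the gas phase plus 1.7 kcal/mol serves as the estimate of the one in the conductor-like model of toluene; the margin that goes with the estimate is 0.8 kcal/mol, the farthest that the span runs from its median; the margin is on the shift alone, not on how true the continuum model is. Carried out on this step, the rule gives 13.7 kcal/mol plus 1.7 kcal/mol, that is 15.4 kcal/mol, beside 14.8 kcal/mol computed in the conductor-like model of toluene; the two lie 0.6 kcal/mol apart, inside the margin; the barrier in the gas phase, left as it is, lies 1.1 kcal/mol from the value computed in the conductor-like model of toluene. The def2-SVP basis is too small for the bonds of oxidised sulfur. This step's gas-phase barrier is better taken from ωB97M-V/def2-TZVP, which on the same geometries gives 23.7 kcal/mol.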